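The groups on and next to the reacting atoms can be read directly from the drawing of the reaction, `COC(=O)[c:2]1[cH:8][cH:4]oc(=O)[cH:1]1.CO[C:7]#[C:5]C>>COC(=O)[C:2]1=[CH:8][C@@H:4]2OC(=O)[C@H:1]1[C:7](OC)=[C:5]2C`. As drawn, from left to right, this step is a Diels-Alder reaction of a 2-pyrone with an alkyne. The pyrone `COC(=O)[c:2]1[cH:8][cH:4]oc(=O)[cH:1]1` is a six-membered ring of five carbons and one oxygen. Its reacting atoms are C1 and C4, and each carries one hydrogen. C1 stands next to the lactone carbonyl carbon, and C4 is bonded to the ring oxygen. Between them lie C2 and C8: C2, next to C1, bears a methyl ester group, and C8 carries a hydrogen. The alkyne `C[C:5]#[C:7]OC` has a substituent at each end: C7 bears a methoxy group, and C5 bears a methyl group. Two bonds form: C1-C7 forms, joining the ring carbon beside the carbonyl to the methoxy-bearing alkyne carbon, and C4-C5 forms, joining the ring carbon on the oxygen to the methyl-bearing one. In the pyrone as drawn, the double bonds lie at C1-C2 and C8-C4. In the product, C1-C2 drops to a single bond, C8-C4 drops to a single bond, and C2-C8 rises to a double bond. The triple bond C7-C5 becomes a double bond. C1 and C4 are bridgeheads of the product, linked by three bridges: C2 and C8, C7 and C5, and the ring oxygen with the carbonyl carbon. All barriers rest on electronic energies from B3LYP-D3(BJ)/def2-SVP; each barrier stands above the separated molecules; nothing was optimised in a solvent model: the gas-phase geometries are kept, and the energy in such a model is computed on them as they are. This step has a barrier of 17.6 kcal/mol in the gas phase and one of 18.1 kcal/mol in a conductor-like polarizable continuum model of acetonitrile, and the shift is +0.5 kcal/mol. Across the 389 steps counted in this class, a median shift of +1.3 kcal/mol is found, and a span of +0.4 kcal/mol to +2.2 kcal/mol for eight of ten; this step is one of the counted; it lies within that span. As for a further step of this class, to get the barrier in the conductor-like model of acetonitrile, add 1.3 kcal/mol to the one in the gas phase; the margin that goes with the estimate is 0.9 kcal/mol, the span's greatest distance from the median; the margin takes up the spread of the shift: how near a continuum model comes to a real solvent is another matter; with 0.9 kcal/mol of margin on 1.3 kcal/mol, eight cases of ten share the sign of the shift, while its size runs from +0.4 kcal/mol to +2.2 kcal/mol. On the present step 17.6 kcal/mol plus 1.3 kcal/mol comes out at 18.9 kcal/mol, while the conductor-like model of acetonitrile gives 18.1 kcal/mol; the gap, 0.8 kcal/mol, lies inside the margin; the barrier in the gas phase, left as it is, lies 0.5 kcal/mol from the value computed in the conductor-like model of acetonitrile: nearer than the rule's estimate.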